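`[H]/[N:1]=[CH:3]/OCCC#N>>N#CCC[O+]=[C-:3][NH2:1]` is the first reaction, `C[c:9]1[n:6][cH:14][c:4](=[O:5])[nH:13][cH:8]1>>C[C:9]1=[N:6][CH:14]2[C:4](=[O:5])[CH:8]1[NH:13]2` is the second reaction. Do these barriers keep their order and their distance from each other on the way from electronic energy to free energy?

Structures of the first reaction to begin with. The reactant `[H]/[N:1]=[CH:3]/OCCC#N` is an open chain. At one end sits an imino group, N1 doubly bonded to C3, with one hydrogen on N1. C3 carries H3 and an oxygen, and that oxygen leads through two methylene groups to a cyano group. What moves is a single hydrogen. C3-H3 breaks and N1-H3 forms, a hop of H3 from the carbon to the nitrogen next door. N1-C3 drops to a single bond. At the transition state the reacting atoms N1, C3 and H3 form a ring of three atoms. The product `N#CCC[O+]=[C-:3][NH2:1]` has an amino group on C3 where the imino group was, and C3 is left with no hydrogen. The drawing gives C3 a formal negative charge and the neighbouring oxygen a formal positive charge, with a double bond drawn between them. The two methylene groups and the cyano group are written identically on both sides of the arrow, and nothing in that tail is labelled.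

Now the second reaction. The reactant `C[c:9]1[n:6][cH:14][c:4](=[O:5])[nH:13][cH:8]1` is a six-membered ring holding two nitrogens. Going round: C9, which bears a methyl group, then N6, C14, C4, N13, C8 and back to C9. C4 bears the carbonyl oxygen O5, N13 bears a hydrogen, and C14 and C8 bear one hydrogen each. The ring bonds are drawn delocalised. N13-C4 breaks; this is the link between the ring nitrogen and the carbonyl carbon. C4-C8 forms and N13-C14 forms. In effect C4 and N13 trade partners: C4 goes over to C8 and N13 goes over to C14, while N13 stays attached to C8 and C4 stays attached to C14. The product `C[C:9]1=[N:6][CH:14]2[C:4](=[O:5])[CH:8]1[NH:13]2` is bicyclic, with no delocalised bonds drawn. C9-N6 rises to a double bond, C14-N6 drops to a single bond, and C9-C8 drops to a single bond. C14, C4, C8 and N13 now make a four-membered ring, and C14 and C8 are additionally bridged by N6 and C9. O5 is drawn doubly bonded to C4 on both sides, a ketone oxygen at the end where an amide oxygen stood at the start. At the transition state six of the seven named atoms form a ring, and O5 stands outside it. Every hydrogen stays on the atom that held it in the reactant.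

Side by side, read off the drawings. Both molecules contain nitrogen and oxygen, both have a nitrogen bearing a hydrogen, and in both a carbon is bonded to a nitrogen and to an oxygen at the start. The differences are many. An open chain stays an open chain in the first reaction; a single ring turns into a bicycle in the second reaction. The first reaction ends in a structure drawn with formal charges, the second reaction in one drawn with none. One bond forms and one breaks in the first reaction; two form and one breaks in the second reaction. A cyano group rides along in one molecule, a methyl group in the other.

On the hydrogen question, one or more of the bonds that form or break in the first reaction end at a hydrogen atom, in the second reaction none does; both start from one molecule and end as one.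

The level is ωB97M-V/def2-TZVP on geometries from B3LYP-D3(BJ)/def2-SVP in the gas phase throughout; each barrier is counted from the minimum at the reactant end of the path. Temperature 298.15 K; zero-point and thermal terms from the frequencies at B3LYP-D3(BJ)/def2-SVP.

The barrier of the first reaction, kind by kind, in kcal/mol: 81.3 (electronic energy), 77.7 (with zero-point energy), 77.7 (enthalpy), 77.6 (free energy, harmonic, 1 atm), 77.7 (free energy, low modes after Grimme, 1 M). From electronic energy to free energy, the second reaction's barrier in kcal/mol reads 84.6, 81.2 (zero-point energy added), 81.4 (enthalpy), 80.7 (free energy, harmonic, 1 atm), 81.0 (free energy, low modes after Grimme, 1 M).

What does zero-point energy do to each barrier? In the calculation, zero-point energy shifts the first reaction's barrier by -3.6 kcal/mol and the second's by -3.4 kcal/mol: the two steps are about the same. And the step from enthalpy onward? Here from enthalpy to free energy (harmonic, 1 atm) the first reaction's barrier shifts by -0.1 kcal/mol and the second's by -0.7 kcal/mol: the two steps are about the same.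

How does each zero-point step sit among other computed reactions of its own kind? For the hydrogen shift, among the 2,900 computed reactions from one molecule with a hydrogen among the atoms whose bonds form or break the zero-point step has a median of -3.7 kcal/mol and its first and last tenth at -5.5 kcal/mol and -2.6 kcal/mol: the first reaction's, -3.6 kcal/mol, lies between these two tenths. For the ring rearrangement, the second reaction's zero-point step, -3.4 kcal/mol, lies below the first tenth of the 4,051 computed reactions from one molecule with no hydrogen among the atoms whose bonds form or break: median -1.8 kcal/mol, first and last tenth -3.3 kcal/mol and -0.8 kcal/mol.

What does the change of standard state do? From 1 atm to 1 M neither free-energy barrier moves: in each reaction one species becomes one saddle point.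

Back to the opening question: counted as the first reaction's barrier less the second's, the gap is -3.3 kcal/mol in electronic energy and -3.3 kcal/mol in free energy (low modes after Grimme, 1 M): it has moved by less than 1.0 kcal/mol. In 81 of 100 pairs of this kind the zero-point step is the lower where a hydrogen is among the atoms whose bonds form or break; in this pair the two steps are about the same.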